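`C[C:4]1=[CH:8][C@@H:7](OC(F)(F)F)[O:5]1`

O5-C7 has to break, and it is the one bond lost outright; no new pair of atoms gets joined. The other changes all sit on bonds that are already there. O5-C4 rises to a double bond. C4-C8 drops to a single bond. C8-C7 rises to a double bond.

Now the structures, for my own reference. The whole change, with labels, is `C[C:4]1=[CH:8][C@@H:7](OC(F)(F)F)[O:5]1>>C[C:4](/[CH:8]=[CH:7]/OC(F)(F)F)=[O:5]`. The reactant is `CC1=C[C@@H](OC(F)(F)F)O1`, labelled `C[C:4]1=[CH:8][C@@H:7](OC(F)(F)F)[O:5]1`. Its ring has four members: three carbons and one oxygen. Walking round it: C4 carries the methyl group and is double-bonded to C8. C8 carries one hydrogen and is singly bonded to C7. C7 carries one hydrogen and the trifluoromethoxy group, and it is the stereocentre of the molecule. O5 links C7 back to C4, so C7 has two oxygens on it: O5 and the oxygen of the trifluoromethoxy group.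

The product is `CC(=O)/C=C/OC(F)(F)F`, labelled `C[C:4](/[CH:8]=[CH:7]/OC(F)(F)F)=[O:5]`: same atoms, one molecule in and one out, and an open chain with no ring. It is a methyl ketone. The methyl group stays on C4, and the ring oxygen O5 ends up as the carbonyl oxygen on C4. C8 keeps its hydrogen and now links the carbonyl carbon C4 to C7. C7 keeps its hydrogen and the trifluoromethoxy group, and it is now an alkene carbon, with no stereocentre left in the molecule. As drawn, C4 on C8 and the oxygen of the trifluoromethoxy group on C7 stand trans across the alkene. Within the trifluoromethoxy group, the carbon and its three fluorines stay as they were.

As drawn, this reaction is a four-electron ring opening of a 2H-oxete; a card of that class is counted over 54 such reactions that we have computed ourselves, each with a path that joins its two ends; all of them are computed here along the path that forms the new stereogenic double bond in the (E) form, start from a 2H-oxete with two groups, one of them a methyl group, and have 10 to 16 non-hydrogen atoms in all. At ωB97M-V/def2-TZVP//B3LYP-D3(BJ)/def2-SVP in the gas phase, all energies are electronic; a barrier counts from the minimum at the reactant end of the path. The card's barriers have a median of 24.9 kcal/mol; eight of ten lie between 18.9 kcal/mol and 26.8 kcal/mol. As an estimate for a member left out, the median of the others has a mean absolute error of 2.8 kcal/mol; for 56% of the members it lies within two kcal/mol. For this reaction the estimate, the median of the other members, is 24.9 kcal/mol. Calculated, the barrier is 20.7 kcal/mol. Against the card's middle eight tenths this barrier lies inside the span. The estimate came out 4.2 kcal/mol too high, a miss larger than the card's mean error of 2.8 kcal/mol. At the saddle point, O5-C7: between 1.96 Å and 2.07 Å in eight of ten of the card's reactions, 1.98 Å by the card's estimate, 1.96 Å in the calculation. By how far its bonds have changed, this is a central transition state.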